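The question: for the step `CCC1(CC)CC[C:8](=[O+:7][O-:2])CC1>>CCC1(CC)CC[C:8]2(CC1)[O:7][O:2]2`, what barrier and what reaction energy does each level of theory give, and how far does each barrier stand from the value at the level of the geometry?

C8-O2 forms as a new bond, and C8-O7 drops to a single bond. The step drawn here, read from left to right, is a closure of a carbonyl oxide to a dioxirane.

The reactant is built on a six-membered carbon ring with two ethyl groups on one ring carbon. C8 is the ring atom opposite that carbon, and it carries a chain of two oxygens. O7 stands between C8 and O2, with a positive formal charge on O7 and a negative one on O2. The product holds a three-membered ring of one carbon and two oxygens, joined in spiro fashion to the six-membered ring, and it carries no formal charges.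

The saddle point and the minima on both sides were optimised at B3LYP-D3(BJ)/def2-SVP. Every other level in this answer is a single point on those structures. How high is the saddle point at the level of the geometry? What do the other levels give, and what is the reaction energy at each? How far does each barrier stand from the first one?

The setting, unless another is named: electronic energy, B3LYP-D3(BJ)/def2-SVP, the gas phase, with a barrier measured from the reactant at its lowest located minimum.

On the optimised structures themselves, the calculation arrives at a 22.3 kcal/mol barrier at B3LYP-D3(BJ)/def2-SVP in the gas phase, in electronic energy, above the reactant at its lowest located minimum. The first single point on the same saddle point and minima yields a 22.8 kcal/mol barrier at B3LYP/def2-SVP//B3LYP-D3(BJ)/def2-SVP in the gas phase, in electronic energy, above the reactant at its lowest located minimum. The second brings a 21.2 kcal/mol barrier at B3LYP-D3(BJ)/def2-TZVP//B3LYP-D3(BJ)/def2-SVP in the gas phase, in electronic energy, above the reactant at its lowest located minimum. Then comes a 22.1 kcal/mol barrier at M06-2X/6-31G(d)//B3LYP-D3(BJ)/def2-SVP in the gas phase, in electronic energy, above the reactant at its lowest located minimum. The fourth single point gives a 24.1 kcal/mol barrier at PBE0-D3(BJ)/def2-SVP//B3LYP-D3(BJ)/def2-SVP in the gas phase, in electronic energy, above the reactant at its lowest located minimum. The series closes with a 22.7 kcal/mol barrier at PBE0-D3(BJ)/def2-TZVP//B3LYP-D3(BJ)/def2-SVP in the gas phase, in electronic energy, above the reactant at its lowest located minimum.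

Now the other end of the path, the spiro product set against the reactant. The optimised structures have a -20.4 kcal/mol reaction energy at B3LYP-D3(BJ)/def2-SVP in the gas phase, in electronic energy, between the reactant and the product, each at its lowest located minimum. The same pair of minima then shows a -20.5 kcal/mol reaction energy at B3LYP/def2-SVP//B3LYP-D3(BJ)/def2-SVP in the gas phase, in electronic energy, between the reactant and the product, each at its lowest located minimum. Next stands a -18.3 kcal/mol reaction energy at B3LYP-D3(BJ)/def2-TZVP//B3LYP-D3(BJ)/def2-SVP in the gas phase, in electronic energy, between the reactant and the product, each at its lowest located minimum. The calculation continues with a -28.9 kcal/mol reaction energy at M06-2X/6-31G(d)//B3LYP-D3(BJ)/def2-SVP in the gas phase, in electronic energy, between the reactant and the product, each at its lowest located minimum. After that comes a -23.4 kcal/mol reaction energy at PBE0-D3(BJ)/def2-SVP//B3LYP-D3(BJ)/def2-SVP in the gas phase, in electronic energy, between the reactant and the product, each at its lowest located minimum. The last entry for this step is a -22.1 kcal/mol reaction energy at PBE0-D3(BJ)/def2-TZVP//B3LYP-D3(BJ)/def2-SVP in the gas phase, in electronic energy, between the reactant and the product, each at its lowest located minimum.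

What remains is the distance of each barrier from the one at the level of the geometry, in the same order. To begin with, going from B3LYP-D3(BJ)/def2-SVP to B3LYP/def2-SVP//B3LYP-D3(BJ)/def2-SVP, in electronic energy in the gas phase, moves the barrier, counted from the reactant at its lowest located minimum, by 0.5 kcal/mol: the two values count as about the same. Next, going from B3LYP-D3(BJ)/def2-SVP to B3LYP-D3(BJ)/def2-TZVP//B3LYP-D3(BJ)/def2-SVP, in electronic energy in the gas phase, lowers the barrier, counted from the reactant at its lowest located minimum, by 1.1 kcal/mol. For the third single point, going from B3LYP-D3(BJ)/def2-SVP to M06-2X/6-31G(d)//B3LYP-D3(BJ)/def2-SVP, in electronic energy in the gas phase, moves the barrier, counted from the reactant at its lowest located minimum, by 0.2 kcal/mol: the two values count as about the same. For the fourth, going from B3LYP-D3(BJ)/def2-SVP to PBE0-D3(BJ)/def2-SVP//B3LYP-D3(BJ)/def2-SVP, in electronic energy in the gas phase, raises the barrier, counted from the reactant at its lowest located minimum, by 1.8 kcal/mol. Finally, going from B3LYP-D3(BJ)/def2-SVP to PBE0-D3(BJ)/def2-TZVP//B3LYP-D3(BJ)/def2-SVP, in electronic energy in the gas phase, moves the barrier, counted from the reactant at its lowest located minimum, by 0.4 kcal/mol: the two values count as about the same.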